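The opening thought on seeing the step `c1n[cH:4][n:8][n:1][cH:5]1.C[Si](C)(C)C[C:2]#[CH:6]>>C[Si](C)(C)C[c:2]1[cH:5]cn[cH:4][cH:6]1.[N:1]#[N:8]` goes to the ring carbons C4 and C5, the two atoms of the triazine that gain new carbon-carbon bonds. The step drawn here, read from left to right, is a Diels-Alder reaction of a triazine or pyridazine with an alkyne in which dinitrogen leaves in the same kinetic step. From the saddle point the path followed at this level leads down to the aromatic ring and N2 and passes the bicyclic adduct's geometry without stopping at a minimum. In this step, partner A is `c1[cH:5][n:1][n:8][cH:4]n1`, which bears N1, C4, C5 and N8, and partner B is `[CH:6]#[C:2]C[Si](C)(C)C`, which bears C2 and C6.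

In partner A the six-membered ring carries N1 and N8 as neighbours, C4 is bonded to N8 and to a further ring nitrogen, and C5 is bonded to N1 and to a ring carbon. In partner B the trimethylsilylmethyl group stands on C2, and C6 is the terminal alkyne carbon, which bears hydrogen. The breaking of C5-N1 and N8-C4 releases N1 and N8 as dinitrogen, and the new bonds C5-C2 and C4-C6 close a six-membered ring.

The forecaster mistook C4, given its place between two ring nitrogens, for the most electrophilic carbon of partner A; C4 is more electrophilic than C5, but the unlabelled ring carbon ranks first. The forecaster expected the silylmethyl group to push electron density toward the terminal carbon C6. It reasoned that C4-C6 should therefore be the leading bond and the shorter one at the transition state, with C5-C2 trailing at a clearly greater distance. The forecaster judged that an alkyne without a strong acceptor should meet this ring sluggishly (a mistaken premise, since this electron-poor ring calls for a strong donor on the alkyne, not an acceptor), and that the cost of organizing two partners should weigh on the barrier as well. It argued that the cycloaddition should be roughly thermoneutral before the strongly downhill loss of dinitrogen, and it concluded that the transition state should be central.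

The optimised saddle point has a C4-C6 distance of 2.10 Å at the transition state; the forecast of 2.18 Å for C4-C6 is 0.08 Å longer than the calculated value and counts as a hit. The second new contact stands at a C5-C2 distance of 2.26 Å. The forecast of 2.48 Å for C5-C2 is 0.22 Å longer than the calculated value. In the finished ring the calculation has a C4-C6 distance of 1.40 Å at the product end of the path and a C5-C2 distance of 1.40 Å. The two carbon-nitrogen bonds that break enter with a C5-N1 distance of 1.33 Å at the reactant end of the path and an N8-C4 distance of 1.33 Å. At the saddle point they stand at a C5-N1 distance of 1.38 Å at the transition state and an N8-C4 distance of 1.39 Å.

How far have these changes gone? Here, by bond order is meant the Wiberg bond order in the IAO basis, by charge the IAO charge, at B3LYP-D3(BJ)/def2-SVP. The new contacts show a C4-C6 bond order of 0.38 at the transition state and a C5-C2 bond order of 0.30, and the alkyne unit shows a C2-C6 bond order of 2.42. C4-C6 has made 27% of its change in bond order, and C5-C2 has made 22% of its change in bond order. On the side of the ring, C5-N1 has made 15% of its change in bond order, and N8-C4 has made 17% of its change in bond order. Along the path C5-N1 and N8-C4 change together. On average the four forming and breaking bonds stand at 20% of their change in bond order at the transition state. The blind forecast that the transition state would be central does not hold: the saddle point is early. The path runs in two stages through a single transition state, with no minimum between them. Between the partners, partner A has taken up 0.09 e of charge at the transition state, and partner B has given up 0.09 e of charge at the transition state.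

Energies remain. Throughout, energies are given in free energy (harmonic, 1 atm) at ωB97M-V/def2-TZVP//B3LYP-D3(BJ)/def2-SVP in the gas phase, unless something else is named, and a barrier is counted from the complex of the two partners. The step as a whole carries a reaction energy in free energy (harmonic, 1 atm) between the minima at the two ends of the path at ωB97M-V/def2-TZVP//B3LYP-D3(BJ)/def2-SVP in the gas phase that comes to -96.8 kcal/mol. For the climb to the saddle point, the barrier in free energy (harmonic, 1 atm) above the complex of the two partners in the gas phase, always with the saddle point and the minima on both sides as optimised at B3LYP-D3(BJ)/def2-SVP, comes to 29.8 kcal/mol at B3LYP-D3(BJ)/def2-SVP, 31.3 kcal/mol at M06-2X/6-311+G(d,p), 32.0 kcal/mol at M06-2X/def2-TZVP, 33.0 kcal/mol at ωB97X-D/def2-SVP and 32.3 kcal/mol at ωB97M-V/def2-TZVP. The blind forecast of 31.0 kcal/mol for the barrier in free energy (harmonic, 1 atm) above the complex of the two partners at ωB97M-V/def2-TZVP//B3LYP-D3(BJ)/def2-SVP in the gas phase lies 1.3 kcal/mol under the calculated value and counts as a hit.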